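`FC(F)(F)[C:9]([CH:1]=[CH2:5])=[CH2:8].c1csc([CH:3]=[O:4])c1>>FC(F)(F)[C:9]1=[CH:1][CH2:5][O:4][C@@H:3](c2cccs2)[CH2:8]1`

`C[C:9]([CH:1]=[CH2:5])=[CH2:8].c1csc([CH:3]=[O:4])c1>>C[C:9]1=[CH:1][CH2:5][O:4][C@H:3](c2cccs2)[CH2:8]1`

The two reactions shown share their class: either one, taken from left to right as drawn, is a hetero-Diels-Alder reaction of a diene with a heterodienophile.

Both reactions take the same aldehyde, `c1csc([CH:3]=[O:4])c1`: C3 carries the thiophene ring and a double bond to O4. Both also take a four-carbon diene chain, C8, C9, C1, C5, with double bonds C8-C9 and C1-C5 on either side of the single bond C9-C1. Left-hand side of each: two separate molecules. The diene is `FC(F)(F)[C:9]([CH:1]=[CH2:5])=[CH2:8]` in the trifluoromethyl member and `C[C:9]([CH:1]=[CH2:5])=[CH2:8]` in the methyl member. Right-hand side of each: one molecule, a six-membered ring running C9, C1, C5, O4, C3, C8, with the thiophene ring on C3. That is `FC(F)(F)[C:9]1=[CH:1][CH2:5][O:4][C@@H:3](c2cccs2)[CH2:8]1` for the trifluoromethyl member and `C[C:9]1=[CH:1][CH2:5][O:4][C@H:3](c2cccs2)[CH2:8]1` for the methyl member.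

New on the right: C8-C3 forms and C5-O4 forms, and these two bonds close the ring. Gone from the left are three double bonds: C3-O4 drops to a single bond, C8-C9 drops to a single bond, C1-C5 drops to a single bond. C9-C1 rises to a double bond.

The one group that changes sits on C9: a trifluoromethyl group in one member, a methyl group in the other. On the left, C9 is an inner diene carbon and itself an atom whose bonds change, through C8-C9 and C9-C1. On the right the group is still on C9, now a ring carbon double-bonded to C1 and next to C8, which holds the new bond to C3. C5 and O4 are further off.

Only the kind of energy changes; level and medium stay B3LYP-D3(BJ)/def2-SVP and the gas phase; lower means more negative or less positive, and a lower member is named only where the two differ by more than 1.0 kcal/mol; reactants and products keep the structures optimised at B3LYP-D3(BJ)/def2-SVP, where their harmonic frequencies are computed as well; both reaction energies are defined alike: the difference between the separate, relaxed molecules of the two sides, with the left-hand side subtracted; each free energy is that of ideal gases at 1 atm and 298.15 K; where two molecules become one, the free motion of two is traded for vibration in one, and the entropy so lost puts the reaction energy in free energy above the electronic one.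

For the reaction energy in electronic energy the calculation returns -24.5 kcal/mol for the trifluoromethyl member and -22.0 kcal/mol for the methyl member: a difference of 2.5 kcal/mol, and the trifluoromethyl member lies lower.

The reaction energies in free energy are -6.5 kcal/mol (the trifluoromethyl member) and -3.8 kcal/mol (the methyl member), so that the trifluoromethyl member lies 2.7 kcal/mol lower.

Subtracting the trifluoromethyl member's reaction energy from the methyl member's gives the energy of a formal exchange: the methyl member's reaction forwards, the trifluoromethyl member's backwards.

The trifluoromethyl member's reaction energy shifts by +18.0 kcal/mol between electronic energy and free energy; the methyl member's shifts by +18.2 kcal/mol; the difference was +2.5 kcal/mol and becomes +2.7 kcal/mol: a change of 0.2 kcal/mol.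

Within the class (479 counted pairs from 470 reactions), by size, reaction energies shift by 18.9 kcal/mol in the median and differences change by 0.3 kcal/mol; eight in ten differences change by no more than 0.7 kcal/mol; ranking is possible in electronic energy for 337 pairs: in free energy the ranking comes out the same in 317, opposite in none, too close to call in 20; that count includes this pair.

On a further pair from this class, the difference in electronic energy serves as the estimate in free energy, to within 0.7 kcal/mol eight times out of ten; in 317 of the 337 ranked pairs the lower member stays the same; for a single reaction energy the median shift is 18.9 kcal/mol, two times the difference's 0.3 kcal/mol or more; the 0.7 kcal/mol reflects how the differences scatter, not how accurate the harmonic treatment is.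

The rule, applied to this pair, misses by 0.2 kcal/mol, within the 0.7 kcal/mol allowed; in electronic energy as in free energy, the lower reaction energy belongs to the trifluoromethyl member.

How often such an estimate holds was counted on some computed cases of the class; for further cases it may hold less often.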